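I start with what the forecaster could see. It had the structures, the bonds that change, the level and the medium. It had no number of the calculation. I have to reason from the same drawing, so here it is: `[C@:3](OCC(F)(F)F)([NH2+:8]CCC)([O-:1])c1cn(C)cc1-c1ccc(Cl)cc1.[nH:10]1cccc[c:5]1=[O:7]>>c1(-c2cn(cc2[C@:3](OCC(F)(F)F)([OH:1])[NH:8]CCC)C)ccc(cc1)Cl.[n:10]1[c:5](cccc1)[OH:7]`

The drawing shows a proton relay through 2-pyridone which converts a zwitterionic tetrahedral adduct into the neutral one.

I read the labels and commit to them. In the substrate, N8 carries H8 and a positive charge. C3 carries O1, and O1 carries a negative charge. In the pyridone, N10 carries H10, and C5 is double-bonded to O7. On the product side, O1 bears the former H10 and O7 bears the former H8. So O1-H10 forms and H8-O7 forms. N8-H8 breaks and N10-H10 breaks. That makes two bonds formed and two broken, and each of the four involves a hydrogen. The substrate also has a propyl group, a trifluoroethoxy group and a chlorophenyl group. None of their bonds is on my list.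

Now the forecaster's reasoning. The forecaster reasoned that separated charges were very costly in the gas phase. It thought that only the pyridone and the charged centres themselves would offset that cost. The forecaster pictured the partners as tightly bound, with H10 and H8 pulled toward their acceptors. The forecaster judged that only slight reorganization would be needed. From this the forecaster inferred a figure for the barrier.

The two distances came next. The forecaster reasoned that the bare alkoxide at O1 was the strongest driving force. It expected N10-H10 to be clearly stretched at the saddle point. The forecaster argued that O7 would become a better acceptor only as N10 lost its proton. It expected H8 to stay nearer to N8, at a distance from O7 that would suit a strongly shared proton.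

Now I need the calculation.

Behind both energies and geometries stands the neural network potential OrbMol v2.

Counting starts at the path's first minimum, with gas-phase free energy (1 atm, 298 K, low modes after Grimme); in that minimum the molecules lie together as a single complex.

How high is the step? The calculation returns a barrier of 3.1 kcal/mol. The blind guess of 2.5 kcal/mol for the barrier came out 0.6 kcal/mol too low. The start is one located arrangement of the partners, in one conformer, which need not be the lowest.

I note the balance of the step too. Next comes a reaction energy that comes to -1.9 kcal/mol between the two end minima, where the products lie together as one complex.

I turn to the bonds themselves. GFN2-xTB yielded the Wiberg bond orders.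

I take H10 now. N10 carries it, with an N10-H10 separation of 1.04 Å at the reactant end. Then comes N10-H10 measuring 1.37 Å in the transition state. The forecast of 1.30 Å for N10-H10 ended up 0.07 Å too short.

Its new partner is O1, which shows O1-H10 at 1.14 Å at the saddle point, beside O1-H10 of length 0.99 Å at the end of the path. For this hydrogen I read a bond order of 0.34 for N10-H10 at the saddle point and a bond order of 0.52 for O1-H10.

What about the heavy atoms around these hydrogens? I find a bond order of 1.11 for C3-O1, a bond order of 0.84 for C3-N8 and a bond order of 1.37 for O7-C5.

I move on to H8. N8 carries it, with an N8-H8 length of 1.04 Å at the reactant end of the path. Then comes N8-H8 measuring 1.13 Å in the transition structure, together with a bond order of 0.64 for N8-H8. Its new partner O7 shows a bond order of 0.24 for H8-O7. I note an H8-O7 length of 1.00 Å at the end of the path. One distance remains, and the optimised structure has H8-O7 measuring 1.42 Å at the saddle point. The forecast of 1.40 Å for H8-O7 lay 0.02 Å too short. The potential imitates ωB97M-V/def2-TZVPD. To match DFT on similar steps, the energy of the saddle point was lowered by three tenths of a kcal/mol.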